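What could the forecaster see, and what was hidden from it? It saw the two drawn structures, `C[c:1]1[cH:4]c[n:2](C)[n:5]1` and `C[C@H]1[C+]=CN(C)[N-]1`, the list of bonds that change, and the method to be used. It saw no energy, no length and no bond order.

What do the drawings alone say? The reactant is a five-membered ring with two neighbouring nitrogen atoms, N2 and N5, and a methyl group on each of C1 and N2. In the step, C4-H4 breaks. C1-H4 forms. C1 and C4 are neighbours in the ring, so the hydrogen moves from one carbon to the next, and the three reacting atoms make a three-membered ring at the transition state. In the product as drawn, C1 carries four substituents, N5 bears a formal negative charge and C4 a formal positive one.

How did the forecast go from there? The forecaster reasoned that the product gives up the cyclic conjugation of the reactant and carries separated charges, so that it should lie high above the reactant. It reasoned that a hydrogen bridging two neighbouring carbons would overlap poorly with both of them. The forecaster expected the barrier to combine this intrinsic cost with the energy of the product. The forecaster concluded that the transition state should be late. It expected a bridging hydrogen biased toward C1.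

Where does the hydrogen stand at the saddle point? The calculation gives lengths of 1.18 Å for C1-H4 and 1.56 Å for C4-H4 at the transition state. What are the reference lengths of these bonds when they are intact? The calculation gives C4-H4 at 1.09 Å at the reactant end of the path and C1-H4 at 1.11 Å at the product end of the path.

Lengths alone do not tell how much bonding is left, and for that a definition is needed: charges are IAO charges and bond orders are Wiberg bond orders in the IAO basis, at B3LYP-D3(BJ)/def2-SVP. The calculation then finds C1-H4 with a bond order of 0.65 at the transition state and C4-H4 with a bond order of 0.22. As a share of the whole change, the two forming and breaking bonds have made 77% of their change in bond order on average. On the relation of the two bonds, at the transition state, C4-H4 and C1-H4 are about equally far along. Does the hydrogen travel with charge? The calculation puts H4 with a charge of 0.14 e at the reactant end of the path and H4 with a charge of 0.24 e at the transition state.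

How high is the climb? A convention has to be fixed before any energy is named: energies are given in electronic energy at ωB97M-V/def2-TZVP//B3LYP-D3(BJ)/def2-SVP in the gas phase, unless something else is named, and a barrier is counted from the minimum at the reactant end of the path. The calculation gives a barrier of 84.0 kcal/mol in electronic energy above the minimum at the reactant end of the path at ωB97M-V/def2-TZVP//B3LYP-D3(BJ)/def2-SVP in the gas phase. The far side of the path is answered by a reaction energy of 80.9 kcal/mol in electronic energy between the minima at the two ends of the path at ωB97M-V/def2-TZVP//B3LYP-D3(BJ)/def2-SVP in the gas phase.

Now the guesses, item by item. On the position of the saddle point: the blind forecast that the transition state would be late holds: the saddle point is late. On the forming bond: the blind forecast of 1.30 Å for C1-H4 at the transition state came out 0.12 Å too long, which counts as a hit. On the breaking bond: the forecast of 1.40 Å for C4-H4 came out 0.16 Å too short. On the height: the blind forecast of 70.0 kcal/mol for the barrier in electronic energy above the minimum at the reactant end of the path at ωB97M-V/def2-TZVP//B3LYP-D3(BJ)/def2-SVP in the gas phase came out 14.0 kcal/mol too low.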